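`C[C@@H:7](CC#N)[C:2](=O)[CH:6]=[N+:8]=[N-:3]`

C7-C6 is the bond that forms, and C7-C2 and C6-N8 are the bonds that break in `C[C@@H:7](CC#N)[C:2](=O)[CH:6]=[N+:8]=[N-:3]>>C[C@@H:7](CC#N)[CH:6]=[C:2]=O.[N:8]#[N:3]`. The step drawn here, read from left to right, is a Wolff rearrangement.

The reactant, `C[C@@H:7](CC#N)[C:2](=O)[CH:6]=[N+:8]=[N-:3]`, is a single open-chain molecule with a ketone at its centre. The ketone carbon C2 carries its oxygen by a double bond and has two carbon neighbours, C7 on one side and C6 on the other. C6 bears one hydrogen and the diazo group: it is joined by a double bond to N8, which has a formal positive charge, and N8 is joined by a double bond to the terminal N3, which has a formal negative charge. C7 is a stereocentre. It carries a hydrogen, a methyl group and a cyanomethyl chain, in which a methylene links C7 to the cyano group; its fourth bond is C7-C2. The methyl group and the cyanomethyl chain keep all their bonds as drawn.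

Two bonds break and one forms. C6-N8 breaks, and N8 and N3 leave the carbon skeleton as a separate molecule, `[N:8]#[N:3]`, in which N8-N3 is a triple bond. C7-C2 breaks and C7-C6 forms: C7 changes its carbon partner, from the ketone carbon to its neighbour C6. C2-C6 rises to a double bond.

The product, `C[C@H:7]([CH:6]=[C:2]=O)CC#N`, is a ketene: C2 now has two neighbours, C6 and the oxygen, with a double bond to each, and C6 bears C7, its hydrogen and C2. In the labelled drawing C6 stands at C7 in the place that C2 held, under the same stereo mark, and the configuration at C7 is drawn as retained.

Counted from the reactant at its lowest located minimum; in this class one molecule passes through the saddle point; all at B3LYP-D3(BJ)/def2-SVP in the gas phase, the geometries and harmonic frequencies too. Zero-point energy is what a molecule's vibrations keep at absolute zero; a barrier takes in its change from starting point to saddle point. This reaction's barrier: 43.2 kcal/mol in electronic energy, 39.6 kcal/mol with zero-point energy; the correction is -3.6 kcal/mol. 104 reactions of the class are counted: their median correction is -3.6 kcal/mol, and four of five run from -3.9 kcal/mol to -3.3 kcal/mol. Among these reactions a correction of -3.6 kcal/mol brought the electronic barrier to the one with zero-point energy, within a margin of 0.3 kcal/mol, in at least four cases in five. 43.2 kcal/mol less 3.6 kcal/mol leaves 39.6 kcal/mol; computed: 39.6 kcal/mol; the gap, 0.0 kcal/mol, lies inside the margin. This step's electronic barrier is better taken from ωB97M-V/def2-TZVP, which on the same geometries gives 33.5 kcal/mol.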